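`CC[N+:6](=[CH2:8])[O-:9].N#C/[CH:3]=[CH:1]\C#N>>CC[N:6]1[CH2:8][C@H:3](C#N)[C@H:1](C#N)[O:9]1`

`CC(C)(C)[N+:6](=[CH2:8])[O-:9].N#C/[CH:3]=[CH:1]\C#N>>CC(C)(C)[N:6]1[CH2:8][C@H:3](C#N)[C@H:1](C#N)[O:9]1`

One class holds both reactions shown: taken from left to right as drawn, either one is a 1,3-dipolar cycloaddition of a nitrone to an alkene.

One change separates the two: the group on N6 is ethyl in the ethyl member and tert-butyl in the tert-butyl member. The left-hand side of each reaction holds two molecules. One is the nitrone: N6 carries a positive charge and the varied group, has a double bond to the methylene carbon C8, and has a single bond to O9, which carries the negative charge. The other is the alkene, with a double bond between C3 and C1 and one cyano group on each of these two carbons. The right-hand side holds one molecule with a ring of five atoms: N6, C8, C3, C1, O9. In both members the new bonds are C8-C3 and O9-C1, and each of them forms between the two molecules of the left-hand side. C8-N6 drops to a single bond, and C3-C1 drops to a single bond. The formal charges on N6 and O9 are gone. The changed group sits on N6 on both sides: directly on an atom whose bonds change. C8 and O9, the atoms next to N6, carry the new bonds to C3 and C1.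

Both reaction energies are defined alike: the difference between the separate, relaxed molecules of the two sides, with the left-hand side subtracted; lower means more negative or less positive, and a lower member is named only where the two differ by more than 1.0 kcal/mol; the level B3LYP-D3(BJ)/def2-SVP and electronic energy are common to the four reaction energies; the structures of reactants and products were optimised once, in the gas phase, and both media use them.

For the reaction energy in the gas phase the calculation returns -24.4 kcal/mol for the ethyl member and -24.2 kcal/mol for the tert-butyl member; the two differ by 0.2 kcal/mol: too close to call.

The ethyl member's reaction energy in a conductor-like polarizable continuum model of acetonitrile amounts to -20.7 kcal/mol, the tert-butyl member's to -21.8 kcal/mol: the tert-butyl member is lower in reaction energy by 1.1 kcal/mol.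

The tert-butyl member's reaction energy less the ethyl member's equals the energy of an exchange on paper, in which the tert-butyl member's reaction runs forwards and the ethyl member's backwards.

As the medium changes, the ethyl member's reaction energy shifts by +3.7 kcal/mol, the tert-butyl member's by +2.4 kcal/mol; the difference was +0.2 kcal/mol and becomes -1.1 kcal/mol: a change of 1.3 kcal/mol.

For 286 counted pairs from 353 reactions of the class, one reaction energy shifts by 3.9 kcal/mol and a pair's difference by 0.7 kcal/mol (median sizes); in eight pairs out of ten the difference changes by 1.4 kcal/mol at most; ranking is possible in the gas phase for 195 pairs: in the conductor-like model of acetonitrile the ranking comes out the same in 161, opposite in none, too close to call in 34; the pairs counted for the class include this pair.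

On a further pair from this class, estimate the difference in the conductor-like model of acetonitrile by the one in the gas phase; eight times out of ten the two lie within 1.4 kcal/mol; the lower member stays the lower in 161 of 195 pairs that can be ranked; a difference changes by 0.7 kcal/mol in the median, a reaction energy on its own shifts by 3.9 kcal/mol: at least twice as much; the accuracy of the continuum model is not what these counts test.

The rule, applied to this pair, misses by 1.3 kcal/mol, within the 1.4 kcal/mol allowed; and a ranking is possible in the conductor-like model of acetonitrile (the tert-butyl member lower) but not in the gas phase.

How often such an estimate holds was counted on some computed cases of the class; for further cases it may hold less often.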